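At the reactant end of the path the two partners still carry every bond as drawn. The nitrone `C=CC[N+:1](=[CH2:8])[O-:4]` has N1 bonded to an allyl group, joined by a double bond to the methylene carbon C8 and by a single bond to O4; N1 bears the formal positive charge and O4 the formal negative one. The alkyne `C[Si](C)(C)[C:9]#[CH:6]` has a triple bond C9-C6, with a trimethylsilyl group on C9 and a hydrogen on C6. The reaction as drawn is `C=CC[N+:1](=[CH2:8])[O-:4].C[Si](C)(C)[C:9]#[CH:6]>>C=CC[N:1]1[CH2:8][C:9]([Si](C)(C)C)=[CH:6][O:4]1`. The step drawn here, read from left to right, is a 1,3-dipolar cycloaddition of a nitrone to an alkyne.

The product holds a ring of five atoms. Its members are N1, C8, C9, C6 and O4. Two new bonds close it, C8-C9 and O4-C6. C8-N1 drops to a single bond, and C9-C6 is drawn as a double bond in the product. The formal charges on N1 and O4 are gone from the drawing. In the ring, C9 with its trimethylsilyl group is bonded to C8, and C6 with its hydrogen is bonded to O4. The allyl group stays on N1. The drawing says nothing about the energy along the way, nor about the order in which the two new bonds arise.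

For all that comes, unless the sentence names something else, read every energy as electronic energy at B3LYP-D3(BJ)/def2-SVP in the gas phase and every barrier as measured from the complex of the two partners. Alongside the distances stand bond orders, and bond orders are Wiberg bond orders in the IAO basis. The atoms to watch are C8 and C9, and O4 and C6, the pairs that the new bonds join. In the calculation, at 3% of the stretch of the path in which the bonds change, the electronic energy at B3LYP-D3(BJ)/def2-SVP in the gas phase is 4.6 kcal/mol above the complex of the two partners, with C8-C9 at 2.72 Å (bond order 0.06), O4-C6 at 2.45 Å (0.08).

Where does the transition state lie? 43% of the stretch of the path in which the bonds change lies before the transition state. The calculation puts the saddle point at a barrier of 12.0 kcal/mol at B3LYP-D3(BJ)/def2-SVP in the gas phase, in electronic energy, above the complex of the two partners. Beside it stands a barrier of 14.9 kcal/mol at ωB97M-V/def2-TZVP//B3LYP-D3(BJ)/def2-SVP in the gas phase, in electronic energy, above the complex of the two partners.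

How far have C8-C9 and O4-C6 come at that saddle point? The two forming bonds have made 32% of their change in bond order at the transition state, on average: by that measure (under 40% early, over 60% late) it is early; where it lies on the way, in per cent of the stretch, is another measure. Do the two bonds change together or one after the other? Along the path C8-C9 and O4-C6 change together. The calculation also finds that the path runs in one stage.

The two distances C8-C9 and O4-C6 are worth reading once more at the next point. On the computed path, at 49% of the stretch of the path in which the bonds change, the electronic energy at B3LYP-D3(BJ)/def2-SVP in the gas phase is 11.5 kcal/mol above the complex of the two partners, with C8-C9 at 2.16 Å (bond order 0.42), O4-C6 at 1.98 Å (0.43). The path goes on beyond the point at 49% of that stretch: the energy there is still 51.5 kcal/mol above the minimum at the product end of the path. The step carries a reaction energy of -40.0 kcal/mol at B3LYP-D3(BJ)/def2-SVP in the gas phase, in electronic energy, between the minima at the two ends of the path.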